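Where between reactant and product does the saddle point of this ring opening lie? I write the step down: `CC(=O)O[C:7]1=[CH:8][C@H:4](C)[O:5]1>>CC(=O)O[C:7](/[CH:8]=[CH:4]/C)=[O:5]`. The step drawn here, read from left to right, is a four-electron ring opening of a 2H-oxete.

I read the left side. The reactant holds a four-membered ring of three carbons and one oxygen. C7 carries the acetoxy group. C4 carries a methyl group and one hydrogen. C7 and C8 share the ring's double bond. Now the right side. The ring is gone, and the acetoxy group stays on C7.

I count the changes. O5-C4 breaks, and it is the only bond that does. No new bond forms between atoms that were apart. O5-C7 rises to a double bond. C8-C4 rises to a double bond. C7-C8 drops to a single bond. That makes four bonds to watch in one step. Two questions stand open. How long is the breaking bond at the saddle point? How far have the other three come there?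

I take the length. The calculation has an O5-C4 distance of 1.50 Å at the reactant end of the path and an O5-C4 distance of 1.98 Å at the transition state. Next I need a scale for bond change: the bond orders are of Wiberg's kind, in the IAO basis and the charges are IAO charges, at B3LYP-D3(BJ)/def2-SVP. O5-C4 stands at 47% of its change in bond order at the transition state. The breaking bond carries an O5-C4 bond order of 0.49. For the other three I read an O5-C7 bond order of 1.34, a C8-C4 bond order of 1.22 and a C7-C8 bond order of 1.45.

I turn to the two ends of the breaking bond. Does charge move onto the oxygen? The atom holds -0.38 e on O5 at the reactant end of the path and -0.45 e on O5 at the transition state. Its carbon partner holds 0.13 e on C4 at the reactant end of the path and 0.13 e on C4 at the transition state.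

Where does all this put the saddle point? The saddle point is central. Along the path the bonds change in one stage.

Now I ask how high the step climbs. I fix the frame: what follows is electronic energy at ωB97X-D/def2-SVP on geometries from B3LYP-D3(BJ)/def2-SVP in the gas phase wherever nothing else is named, with each barrier counted from the reactant at its lowest located minimum. For the climb I take a barrier in electronic energy above the reactant at its lowest located minimum at ωB97X-D/def2-SVP//B3LYP-D3(BJ)/def2-SVP in the gas phase that comes to 23.5 kcal/mol. The step ends with a reaction energy in electronic energy between the separate, relaxed molecules of the two sides at ωB97X-D/def2-SVP//B3LYP-D3(BJ)/def2-SVP in the gas phase that comes to -32.0 kcal/mol.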